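Note to self on what the forecaster had to work with: the two drawn molecules, the product, the list of bonds that change, and the method. No energy, no geometry, no charge was on view. To fix the names, partner A is `Cl[C:3]1=[CH:9][CH:7]=[CH:2]CC1`, which bears C2, C3, C7 and C9, and partner B is `[CH2:5]=[CH:8]C(=O)OC`, which bears C5 and C8. The whole reaction with labels is `Cl[C:3]1=[CH:9][CH:7]=[CH:2]CC1.COC(=O)[CH:8]=[CH2:5]>>COC(=O)[C@H:8]1[C@H:2]2CC[C@:3](Cl)([CH:9]=[CH:7]2)[CH2:5]1`.

Reading the drawings only. Partner A is a six-membered ring with two conjugated double bonds, and chlorine stands on C3. Partner B has a double bond between C5 and C8, with the ester group on C8. C3-C5 forms and C2-C8 forms, so a bicyclic product results in which C3 keeps its chlorine and has four non-hydrogen neighbours. C9-C7 rises to a double bond, while C3-C9, C2-C7 and C5-C8 drop to single bonds. The reacting atoms make a ring of six atoms at the saddle point, and the arrangement is exo with the ester s-cis.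

Now the forecast. The forecaster reasoned that the two new bonds would not close at the same pace. It thought that C8 should be the sluggish end of the alkene, since it is the more substituted carbon, and that C2-C8 would therefore be stretched. Against this, the forecaster argued that C3 should be the diene end less suited to start bonding, since it carries chlorine and becomes quaternary, which would stretch C3-C5. The forecaster concluded that the two effects should oppose each other, so that C2-C8 would come out only somewhat longer than C3-C5. On the barrier, the forecaster judged that the way the ester and the chlorine are paired would not be the best electronic pairing of the termini, and that the exo arrangement would cost some stabilisation. It expected these points to push the barrier up, while the normal direction of electron demand should keep it in check. With both forming bonds expected to be long and unfinished, the forecaster pictured the saddle point as central.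

On to the calculation, geometry first. The optimised saddle point has a C3-C5 distance of 2.16 Å at the transition state. For this bond, the forecast of 2.22 Å for C3-C5 came out 0.06 Å too long, which counts as a hit. The other new bond shows a C2-C8 distance of 2.40 Å. The forecast of 2.33 Å for C2-C8 came out 0.07 Å too short, which counts as a hit.

Before any energy, the convention: barriers are counted from the separated molecules; unless something else is named they are given in electronic energy, in the gas phase, at B3LYP-D3(BJ)/def2-SVP. Splitting the climb into its parts, the 21.3 kcal/mol of electronic energy to distort partner A, the 8.5 kcal/mol of electronic energy to distort partner B and the electronic interaction energy of -18.9 kcal/mol between them add up to the barrier of 10.9 kcal/mol in electronic energy above the separated molecules at B3LYP-D3(BJ)/def2-SVP in the gas phase. On the height of that climb, the blind forecast of 15.0 kcal/mol for the barrier in electronic energy above the separated molecules at B3LYP-D3(BJ)/def2-SVP in the gas phase came out 4.1 kcal/mol too high.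

What remains is where the saddle point sits on the path. For the bookkeeping, charges are IAO charges and bond orders are Wiberg bond orders in the IAO basis. Bond by bond, C3-C5 has covered 40% of the way to its product bond order at the transition state, and C2-C8 has covered 29% of the way to its product bond order. The calculation also finds that on average the two forming bonds stand at 35% of their change in bond order. Regarding the position, the blind forecast that the transition state would be central does not hold: the saddle point is early. On the same geometries the more reliable ωB97M-V/def2-TZVP gives this step a barrier of 18.2 kcal/mol.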